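Student: In `CC(N)([CH:5]=[O:4])[C:1](O)([OH:8])[CH3:6]>>CC(N)([CH:5]([OH:4])[CH3:6])[C:1](O)=[O:8]`, which bonds change, and how high is the hill between the two drawn structures?

Tutor: Look at what sits around the reacting atoms. In the reactant `[CH3:6][C:1](O)([OH:8])C(C)(N)[CH:5]=[O:4]`, C1 carries two hydroxyl groups and the methyl carbon C6. One of those hydroxyl groups is O8 with its hydrogen H8. C5 is the aldehyde carbon, doubly bonded to O4. C1 and C5 are both attached to one carbon between them, which also holds an amino group and a methyl group. In the product `[CH3:6][CH:5]([OH:4])C(C)(N)[C:1](=[O:8])O`, C1 belongs to a carboxylic acid group, and C5 is an alcohol carbon that bears C6.

Set the two drawings side by side and four bonds differ as drawn. C6-C1 breaks and C5-C6 forms, which puts the methyl group on the other carbon. O8-H8 breaks and O4-H8 forms, which puts the hydrogen on the former aldehyde oxygen. C1-O8 rises to a double bond, and C5-O4 drops to a single bond. The reacting atoms form a ring of six atoms at the transition state.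

What would one expect without any number? The forecaster reasoned that a methyl group is a poor migrating group in a neutral shift. It reasoned that the methyl group would have to span a long gap, so its old bond should be largely broken while the new one is not well formed. The forecaster thought that the hydrogen transfer would be tied to the growth of the carbonyl group at the acid carbon and should be the less advanced event. It expected the new bond from oxygen to hydrogen to be stretched but clearly present. The forecaster judged that a nearly detached methyl group and a partly moved hydrogen at once should make the barrier high.

Now the saddle point itself. The calculation gives lengths of 2.17 Å for C5-C6 and 1.50 Å for O4-H8 and 2.25 Å for C6-C1 and 1.05 Å for O8-H8 at the transition state. On the breaking carbon-carbon bond: the forecast of 2.10 Å for C6-C1 came out 0.15 Å too short, which counts as a hit. On the forming bond to hydrogen: the forecast of 1.30 Å for O4-H8 came out 0.20 Å too short.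

Lengths alone do not tell how much of each bond is there, and for that we turn to bond orders. A word on what they mean: charges are IAO charges and bond orders are Wiberg bond orders in the IAO basis, at B3LYP-D3(BJ)/def2-SVP on the data set's geometries. For the methyl group the calculation finds a C6-C1 bond order of 0.34 at the transition state and a C5-C6 bond order of 0.40. For the hydrogen it finds an O8-H8 bond order of 0.61 and an O4-H8 bond order of 0.24. Turned into shares of change: C6-C1 has made 65% of its change in bond order, and O4-H8 has made 24% of its change in bond order. On these two bonds: the blind forecast that C6-C1 would be further along than O4-H8 at the transition state holds: C6-C1 is further along than O4-H8 at the transition state. On the two bonds to hydrogen: at the transition state, O8-H8 and O4-H8 are about equally far along. Over all four bonds, the four forming and breaking bonds have made 39% of their change in bond order on average at the transition state, and this is an early transition state.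

Which atoms carry charge in this picture? The calculation puts -0.58 e on C6 at the transition state and 0.51 e on C1.

Now to your second question, the energies. The convention comes once: unless something else is named, an energy here is an electronic energy at B3LYP-D3/TZVP in the gas phase, and a barrier is counted from the reactant as the data set optimised it on its own. The RGD1 data set reports no path followed from this saddle point at a DFT level; it assigned the saddle point to this reaction with a trained classifier; the energies, at B3LYP-D3/TZVP, are the set's own, and the bond orders and charges are ours, at B3LYP-D3(BJ)/def2-SVP on the set's geometries. The calculation gives a barrier in electronic energy at B3LYP-D3/TZVP in the gas phase (above the reactant as the data set optimised it on its own) that comes to 61.5 kcal/mol. On the barrier: the blind forecast of 48.0 kcal/mol for the barrier in electronic energy at B3LYP-D3/TZVP in the gas phase (above the reactant as the data set optimised it on its own) came out 13.5 kcal/mol too low. Comparing the two sides, the calculation gives a reaction energy of -12.8 kcal/mol in electronic energy at B3LYP-D3/TZVP in the gas phase (between the molecules of the two sides, each as the data set optimised it on its own). For the way back it gives a reverse barrier of 74.4 kcal/mol in electronic energy at B3LYP-D3/TZVP in the gas phase (above the product as the data set optimised it on its own).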